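`O=[C:3]=[CH:2]Br.FC(F)(F)c1cccc([CH:6]=[O:7])c1>>O=[C:3]1[C@H:2](Br)[C@@H:6](c2cccc(C(F)(F)F)c2)[O:7]1`

`O=[C:3]=[CH:2]F.FC(F)(F)c1cccc([CH:6]=[O:7])c1>>O=[C:3]1[C@@H:2](F)[C@H:6](c2cccc(C(F)(F)F)c2)[O:7]1`

Each of the two reactions drawn here, read from left to right, is a [2+2] cycloaddition of a ketene with a carbonyl compound to a beta-lactone.

The single change between the two structures is one atom on the ketene: the bromo member carries bromine on C2, and the fluoro member carries fluorine there. The partner is the same in both, an aldehyde on a benzene ring, with a trifluoromethyl group meta to the aldehyde carbon. In each ketene, C2 bears the halogen and one hydrogen and is double-bonded to C3, and C3 is double-bonded in turn to an unlabelled oxygen. In the aldehyde, C6 bears one hydrogen and the benzene ring and is double-bonded to O7.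

Two bonds form in each reaction. C2-C6 forms, joining the halogen-bearing ketene carbon to the aldehyde carbon, and C3-O7 forms, joining the central ketene carbon to the aldehyde oxygen. No bond is drawn as breaking outright. C2-C3 drops to a single bond, and C6-O7 drops to a single bond. The halogen sits directly on C2, an atom that takes part in a new bond, and one atom away from C3. The trifluoromethyl group stands further off, on the benzene ring.

Each product is a beta-lactone, whose ring holds four atoms: three carbons and one oxygen. In it, C3 carries the carbonyl oxygen, C2 carries the halogen and its hydrogen, and C6 carries its hydrogen and the benzene ring.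

One set of geometries, from B3LYP-D3(BJ)/def2-SVP, serves both levels; the numbers compared are electronic energies in the gas phase; the two barriers have one kind of zero: the separated molecules; no lower barrier is named where the two lie within 1.0 kcal/mol. For the bromo member the barrier at B3LYP-D3(BJ)/def2-SVP is 11.5 kcal/mol, for the fluoro member it is 5.7 kcal/mol; the fluoro member's is the lower by 5.8 kcal/mol. The bromo member comes to a barrier of 18.2 kcal/mol at ωB97M-V/def2-TZVP, the fluoro member to one of 11.1 kcal/mol; the gap is 7.1 kcal/mol, and the lower barrier is the fluoro member's. The barriers move by +6.7 kcal/mol for the bromo member and by +5.4 kcal/mol for the fluoro member between B3LYP-D3(BJ)/def2-SVP and ωB97M-V/def2-TZVP; the gap, the fluoro member's barrier less the bromo member's, goes from -5.8 kcal/mol to -7.1 kcal/mol: a move of 1.3 kcal/mol. Among 461 counted pairs that 357 reactions of the class form, the sizes of the moves have these medians: 4.7 kcal/mol for a barrier, 0.7 kcal/mol for a gap; for eight of ten gaps the move is 1.5 kcal/mol or less; counted over the 338 pairs whose gap is called at B3LYP-D3(BJ)/def2-SVP: the same order at ωB97M-V/def2-TZVP in 306, the other order in 4, too close to call in 28; the count holds this pair too. Where a further pair of the class comes in, the gap at ωB97M-V/def2-TZVP is estimated as the gap at B3LYP-D3(BJ)/def2-SVP, plus or minus 1.5 kcal/mol in eight cases of ten; against a gap's 0.7 kcal/mol, a barrier's own median move is 4.7 kcal/mol: twice as much or more; these numbers are on the change of level alone, not on how true either level is. This pair's own move of the gap, 1.3 kcal/mol, lies within the 1.5 kcal/mol of eight in ten; the pair's order holds: the fluoro member has the lower barrier at B3LYP-D3(BJ)/def2-SVP and at ωB97M-V/def2-TZVP.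

How often such an estimate holds was counted on some computed cases of the class; for further cases it may hold less often.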